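In `CC(=O)[N-:1][N+:9](C)=[CH2:4].c1coc([C:3]#[CH:5])c1>>CC(=O)[N:1]1[N:9](C)[CH2:4][C:3](c2ccco2)=[CH:5]1`, N1 carries an acetyl group and a formal negative charge, N9 carries a methyl group and a formal positive charge, and C4 is a methylene end joined to N9 by a double bond. On the other molecule, C3 bears a furan ring, attached through the ring carbon next to the oxygen, and C5 is the terminal carbon with its hydrogen.

The step drawn here, read from left to right, is a 1,3-dipolar cycloaddition of an azomethine imine to an alkyne.

Which bonds have to change? Two bonds form, C4-C3 and N1-C5, and they close a five-membered ring of N1, N9, C4, C3 and C5 in the product. C4-N9 drops to a single bond. C3-C5, a triple bond as drawn, stands as a double bond in the product, with the furan ring on C3 and the hydrogen on C5. The acetyl group stays on N1 and the methyl group on N9.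

At which level was the saddle point found? The saddle point and the minima on both sides were optimised at B3LYP-D3(BJ)/def2-SVP, and every other level named in this text is a single point on those geometries.

How high does the step climb from the two molecules, and what lies between its two sides? Unless something else is named, an energy here is an electronic energy at B3LYP-D3(BJ)/def2-SVP in the gas phase and a barrier is counted from the separated molecules. For this step the calculation gives a 5.0 kcal/mol barrier above the separated molecules, in electronic energy at B3LYP-D3(BJ)/def2-SVP in the gas phase. Across the whole step comes a reaction energy that comes to -68.4 kcal/mol between the separate, relaxed molecules of the two sides, in electronic energy at B3LYP-D3(BJ)/def2-SVP in the gas phase.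

What becomes of these two numbers when the basis set is changed? The name to try is B3LYP-D3(BJ)/def2-TZVP. That single point returns an 8.8 kcal/mol barrier above the separated molecules, in electronic energy at B3LYP-D3(BJ)/def2-TZVP//B3LYP-D3(BJ)/def2-SVP in the gas phase. Across the step stands a reaction energy that comes to -60.2 kcal/mol between the separate, relaxed molecules of the two sides, in electronic energy at B3LYP-D3(BJ)/def2-TZVP//B3LYP-D3(BJ)/def2-SVP in the gas phase. Set against B3LYP-D3(BJ)/def2-SVP, B3LYP-D3(BJ)/def2-TZVP//B3LYP-D3(BJ)/def2-SVP raises the barrier, counted from the separated molecules, by 3.8 kcal/mol; both barriers are in electronic energy in the gas phase.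

And with the basis set kept and another functional in its place? That question goes to PBE0-D3(BJ)/def2-TZVP. Here the saddle point comes out with a 7.4 kcal/mol barrier above the separated molecules, in electronic energy at PBE0-D3(BJ)/def2-TZVP//B3LYP-D3(BJ)/def2-SVP in the gas phase. The two sides are separated by a reaction energy that comes to -71.0 kcal/mol between the separate, relaxed molecules of the two sides, in electronic energy at PBE0-D3(BJ)/def2-TZVP//B3LYP-D3(BJ)/def2-SVP in the gas phase. Set against B3LYP-D3(BJ)/def2-SVP, PBE0-D3(BJ)/def2-TZVP//B3LYP-D3(BJ)/def2-SVP raises the barrier, counted from the separated molecules, by 2.4 kcal/mol; both barriers are in electronic energy in the gas phase.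

What does a level with both a different functional and a different basis set give? Take ωB97X-D/6-311+G(d,p). The saddle point now carries a 10.0 kcal/mol barrier above the separated molecules, in electronic energy at ωB97X-D/6-311+G(d,p)//B3LYP-D3(BJ)/def2-SVP in the gas phase. For the closed ring and the two molecules there is a reaction energy that comes to -67.7 kcal/mol between the separate, relaxed molecules of the two sides, in electronic energy at ωB97X-D/6-311+G(d,p)//B3LYP-D3(BJ)/def2-SVP in the gas phase. Set against B3LYP-D3(BJ)/def2-SVP, ωB97X-D/6-311+G(d,p)//B3LYP-D3(BJ)/def2-SVP raises the barrier, counted from the separated molecules, by 5.0 kcal/mol; both barriers are in electronic energy in the gas phase.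

One name remains, B3LYP/6-31G(d), and the question for it is the same: how high, and how far apart are the two sides? Its single point yields a 12.5 kcal/mol barrier above the separated molecules, in electronic energy at B3LYP/6-31G(d)//B3LYP-D3(BJ)/def2-SVP in the gas phase. The two sides stand apart by a reaction energy that comes to -60.6 kcal/mol between the separate, relaxed molecules of the two sides, in electronic energy at B3LYP/6-31G(d)//B3LYP-D3(BJ)/def2-SVP in the gas phase. Set against B3LYP-D3(BJ)/def2-SVP, B3LYP/6-31G(d)//B3LYP-D3(BJ)/def2-SVP raises the barrier, counted from the separated molecules, by 7.5 kcal/mol; both barriers are in electronic energy in the gas phase.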